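The two reactions share one partner and differ in one group on the other. The bromo member, as drawn, is `C=C/[CH:6]=[N+:3](/C)[CH2-:7].Br[C:4]#[CH:8]>>C=C[C@@H:6]1[N:3](C)[CH2:7][CH:8]=[C:4]1Br`. The ylide `C=C/[CH:6]=[N+:3](\[CH2-:7])C` is the same in both members: N3 carries a methyl group and stands between C6 and C7, C6 carries a vinyl group, and C7 is a methylene end. The other partner is a terminal alkyne, `[CH:8]#[C:4]Br` in the bromo member and `[CH:8]#[C:4]OC` in the methoxy member. The varied group stands on C4, and C8 carries a hydrogen. C6-C4 forms at that substituted carbon. At the other end of the alkyne C7-C8 forms, and a ring of five atoms closes through C6, N3, C7, C8 and C4. The varied group thus sits directly on an atom that gains a bond. What does this one change do to the barrier?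

The forecaster reasoned that the ylide would react best with an alkyne that had a low empty orbital and electron-poor carbons. The forecaster argued that the methoxy group would feed density into the triple bond and raise that empty orbital. The forecaster thought that forming the new bond onto the donor-bearing carbon would work against the substituent. The forecaster pictured bromine as a weak donor and a moderate inductive acceptor that would lower the empty orbital of the alkyne. The forecaster concluded that the bromo member would have the lower barrier, and it guessed a definite size for the gap.

Here the level is ωB97M-V/def2-TZVP//B3LYP-D3(BJ)/def2-SVP in the gas phase, energies are told in electronic energy and a barrier is measured from the separated molecules, save where something else is named. The blind forecast that the bromo member would have the lower barrier holds: the barrier in electronic energy above the separated molecules at ωB97M-V/def2-TZVP//B3LYP-D3(BJ)/def2-SVP in the gas phase for the bromo member, -0.3 kcal/mol, is lower than that for the methoxy member, 1.0 kcal/mol. As to the size of the gap, the blind forecast of 3.0 kcal/mol for the gap by which the bromo member would lie below the other, both barriers taken in electronic energy above the separated molecules at ωB97M-V/def2-TZVP//B3LYP-D3(BJ)/def2-SVP in the gas phase, came out 1.7 kcal/mol too large, which counts as a hit. In the calculation, the barrier in electronic energy above the separated molecules at ωB97M-V/def2-TZVP//B3LYP-D3(BJ)/def2-SVP in the gas phase of the bromo member lies 1.3 kcal/mol below that of the methoxy member.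

Turning to the transition states, bond orders are Wiberg bond orders in the IAO basis, at B3LYP-D3(BJ)/def2-SVP. The transition state is early in both members. The change sits on C4, and the bond reaching C4 is the one to ask about. C6-C4 at the transition state of the bromo member, 2.61 Å, is longer than that bond at the transition state of the methoxy member, 2.43 Å. Each member can then be read on its own, with that distance set beside the one at the other end of the alkyne. In the methoxy member, C6-C4 at the transition state of the methoxy member, 2.43 Å, is shorter than C7-C8, 2.53 Å. In the bromo member, C6-C4 at the transition state of the bromo member, 2.61 Å, is longer than C7-C8, 2.52 Å. Across the pair, the two members are about the same in the C7-C8 distance and the mean share of their change in bond order that the two forming bonds have made, all at the transition state. At the transition state of the methoxy member, C7-C8 and C6-C4 are about equally far along, and at the transition state of the bromo member, C7-C8 and C6-C4 are about equally far along. On how evenly the two bonds change, the synchronicity at the transition state of the methoxy member, 0.96, is larger than that at the transition state of the bromo member, 0.88.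

Both paths end in a ring, `C=C[C@H]1C(Br)=CCN1C` for the bromo member and `C=C[C@H]1C(OC)=CCN1C` for the methoxy member. For these end points, the calculation reports that the reaction energy in electronic energy between the separate, relaxed molecules of the two sides at ωB97M-V/def2-TZVP//B3LYP-D3(BJ)/def2-SVP in the gas phase for the methoxy member, -92.5 kcal/mol, is lower than that for the bromo member, -89.5 kcal/mol. The geometries carry energies of their own as well. The barrier in electronic energy above the separated molecules at B3LYP-D3(BJ)/def2-SVP in the gas phase for the methoxy member, -0.1 kcal/mol, is higher than that for the bromo member, -2.3 kcal/mol.

And how does the C6-C4 distance at the transition state go along with the barrier in this pair?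

In this pair the lower barrier in electronic energy above the separated molecules at ωB97M-V/def2-TZVP//B3LYP-D3(BJ)/def2-SVP in the gas phase goes with the longer C6-C4 distance at the transition state.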